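`CC(=O)[C:7]#[N+:1][O-:4].C[C:3]#[CH:2]`

Exam question: what is the barrier of this step, how far does it depend on the kind of calculation, and what is to be allowed for on a next step of its class?

An acetyl group sits on C7 of `CC(=O)[C:7]#[N+:1][O-:4]`, and a methyl group sits on C3 of `C[C:3]#[CH:2]`, whose other alkyne carbon, C2, carries a hydrogen. The right-hand side of the arrow is `CC(=O)[c:7]1[n:1][o:4][cH:2][c:3]1C`. As drawn, from left to right, this step is a 1,3-dipolar cycloaddition of a nitrile oxide to an alkyne.

In the nitrile oxide, the carbonyl carbon of the acetyl group is bonded directly to C7. C7 is joined to N1 by a triple bond, and N1 is joined to O4 by a single bond; N1 carries a formal positive charge and O4 a formal negative charge. The ends of this three-atom chain, C7 and O4, are the atoms that take up new bonds. The alkyne is propyne: C3 and C2 are joined by a triple bond, C3 carries the methyl group, and C2 is the alkyne end with its hydrogen. Two bonds form in this step. C7-C3 joins the nitrile oxide carbon to the methyl-bearing alkyne carbon, and O4-C2 joins the oxygen to the hydrogen-bearing alkyne carbon. The triple bonds C7-N1 and C3-C2 of the reactants are ring bonds in the product. At the saddle point the reacting atoms C7, N1, O4, C2 and C3 form a ring of five atoms. The product holds a new five-membered ring, closed through the two new bonds: its formal charges are gone, C7 bears the acetyl group, C3 the methyl group and C2 its hydrogen.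

Both barriers are electronic energies in the gas phase, counted from the separated molecules, on geometries from B3LYP-D3(BJ)/def2-SVP. This step's barrier is 15.1 kcal/mol at B3LYP/def2-SVP and 9.4 kcal/mol at B3LYP-D3(BJ)/def2-SVP: it moves by -5.7 kcal/mol. Eight of ten of the 111 steps of its class computed alike show a move between -8.5 kcal/mol and -5.2 kcal/mol, with a median of -6.8 kcal/mol: this step lies inside that span. Add the class's median to a barrier at B3LYP/def2-SVP: in eight of ten or more of these steps the sum lay within 1.7 kcal/mol of the barrier at B3LYP-D3(BJ)/def2-SVP; on a next step of the class allow for as much. For this step the sum is 8.3 kcal/mol and the barrier at B3LYP-D3(BJ)/def2-SVP 9.4 kcal/mol: 1.1 kcal/mol apart, within the allowance; with nothing added the two barriers lie 5.7 kcal/mol apart; this step is one of the 111 steps counted.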